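Seeing `C1CC1[N+:4](=[CH2:6])[O-:2].COC(=O)C[C:5]#[C:1]C>>COC(=O)C[C:5]1=[C:1](C)[O:2][N:4](C2CC2)[CH2:6]1`, the forecaster judged that a step with no bond to break should give off a great deal of heat. The step drawn here, read from left to right, is a 1,3-dipolar cycloaddition of a nitrone to an alkyne. In this reaction, partner A is `[CH2:6]=[N+:4]([O-:2])C1CC1`, which bears O2, N4 and C6, and partner B is `C[C:1]#[C:5]CC(=O)OC`, which bears C1 and C5. In partner A, N4 carries the cyclopropyl group, and C6 is an unsubstituted methylene end. In partner B, C1 carries a methyl group, and C5 carries the methylene arm that leads to the ester group. The drawn product is `COC(=O)C[C:5]1=[C:1](C)[O:2][N:4](C2CC2)[CH2:6]1`, whose five-membered ring holds O2, N4, C6, C5 and C1. Two bonds form, C6-C5 and O2-C1. Between C5 and C1 the drawing keeps a double bond, and the C6-N4 double bond drops to a single bond.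

From that heat the forecaster inferred a transition state well before the midpoint of the path. The forecaster reasoned that a disubstituted alkyne without activation would push the barrier up and that the unsubstituted nitrone carbon would keep it down. It reasoned that the ester group one carbon away from the alkyne would exert only a weak pull. It judged that the cyclopropyl group on nitrogen would matter little at the reacting ends. The forecaster pictured the nitrone carbon as the softer end of the dipole and the oxygen as restrained by its charge. On the geometry, the forecaster expected C6-C5 to be the shorter forming bond at the transition state, with both contacts still long. The forecaster concluded that the ring would be only loosely closed at an early transition state.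

Before the energies, the frontier orbitals of the two partners deserve a glance. The gap from the HOMO of partner A to the LUMO of partner B at B3LYP-D3(BJ)/def2-SVP, 6.4 eV, and the gap from the HOMO of partner B to the LUMO of partner A at B3LYP-D3(BJ)/def2-SVP, 6.2 eV, are about the same. For the energies, here the level is ωB97M-V/def2-TZVP//B3LYP-D3(BJ)/def2-SVP in the gas phase, energies are told in enthalpy and a barrier is measured from the separated molecules, save where something else is named. The calculation assigns the whole step a reaction energy of -49.4 kcal/mol in enthalpy between the separate, relaxed molecules of the two sides at ωB97M-V/def2-TZVP//B3LYP-D3(BJ)/def2-SVP in the gas phase. How high is the pass between the separated molecules and that product? The computed path passes over a barrier that comes to 13.7 kcal/mol in enthalpy above the separated molecules at ωB97M-V/def2-TZVP//B3LYP-D3(BJ)/def2-SVP in the gas phase. The blind forecast of 17.0 kcal/mol for the barrier in enthalpy above the separated molecules at ωB97M-V/def2-TZVP//B3LYP-D3(BJ)/def2-SVP in the gas phase proved 3.3 kcal/mol too high.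

The top of that pass is a saddle point with a single imaginary frequency of 404i cm-1. The path runs in one stage. Of the stretching of the two forming bonds in the imaginary mode, C6-C5 makes up 67%. At the transition state the reacting atoms O2, N4, C6, C5 and C1 form a ring of five atoms. How far apart do the bonding atoms stand there? In the product, the carbon-carbon bond shows C6-C5 measuring 1.51 Å at the product end of the path, whereas the transition state shows C6-C5 measuring 2.12 Å at the transition state. The forecast of 2.20 Å for C6-C5 proved 0.08 Å too long, which counts as a hit. On the oxygen side of the ring, the product shows O2-C1 measuring 1.37 Å at the product end of the path, and the transition state shows O2-C1 measuring 2.16 Å at the transition state. The forecast of 2.31 Å for O2-C1 proved 0.15 Å too long, which counts as a hit.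

Distances are one measure of a changing bond, and bond orders are another. For this second measure, by bond order is meant the Wiberg bond order in the IAO basis, by charge the IAO charge, at B3LYP-D3(BJ)/def2-SVP. The charges come first. Between the partners, the transition state carries a net charge of 0.01 e on partner A at the transition state and a net charge of -0.01 e on partner B at the transition state. Within the alkyne, the reactant end shows C5 with a charge of -0.09 e at the reactant end of the path and C1 with a charge of -0.02 e. At the transition state those atoms show C5 with a charge of -0.11 e at the transition state and C1 with a charge of 0.02 e.

Then the bonds. The forming bonds appear here as C6-C5 with a bond order of 0.38 and O2-C1 with a bond order of 0.29. The bonds already present in the partners show C6-N4 with a bond order of 1.37, C5-C1 with a bond order of 2.40 and N4-O2 with a bond order of 1.22. Set against the whole path, C6-C5 stands at 38% of its change in bond order, and O2-C1 stands at 28% of its change in bond order. On average the two forming bonds stand at 33% of their change in bond order. The blind forecast that the transition state would be early holds: this is an early transition state.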